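`C[C:3](=[O:1])[C@@H:7](c1ccco1)[SiH3:5]`

A methyl group and a carbonyl oxygen sit on C3, and a furan ring, a silyl group and a hydrogen sit on the neighbouring C7, in the reaction `C[C:3](=[O:1])[C@@H:7](c1ccco1)[SiH3:5]>>C/[C:3]([O:1][SiH3:5])=[CH:7]\c1ccco1`. As drawn, from left to right, this step is a 1,3-shift of a silyl group from carbon to oxygen. The left-hand molecule, `C[C:3](=[O:1])[C@H:7]([SiH3:5])c1ccco1`, is a ketone: C3 carries the methyl group, is double-bonded to O1 and is singly bonded to C7. C7 bears four different substituents, namely C3, Si5, a hydrogen and the furan ring, and the drawing gives this stereocentre a defined configuration. The ring has five members, one of them oxygen, and is attached through a carbon beside that oxygen. The right-hand molecule, `C/[C:3](=[CH:7]\c1ccco1)[O:1][SiH3:5]`, is a silyl enol ether: O1 links C3 to Si5, and a double bond joins C3 to C7. On C3 stand O1 and the methyl group; on C7 stand a hydrogen and the furan ring. As drawn, the furan ring and the methyl group lie on the same side of that double bond, and C7 is no stereocentre here. Si5-O1 forms and Si5-C7 breaks. C3-O1 drops to a single bond, and C7-C3 rises to a double bond.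

A reaction energy is the difference between the reactant and the product, each at its lowest located minimum; both levels are run on one set of geometries, from B3LYP-D3(BJ)/def2-SVP; electronic energies in the gas phase are used throughout. This step's reaction energy is -10.3 kcal/mol at B3LYP-D3(BJ)/def2-SVP and -10.2 kcal/mol at ωB97M-V/def2-TZVP, a shift of +0.1 kcal/mol. For this class (203 counted steps), the shift has its median at -1.8 kcal/mol; -2.6 kcal/mol to -0.4 kcal/mol holds eight of ten; this step is among those counted and lies over that span. On a further step of the class, take 1.8 kcal/mol off its reaction energy at B3LYP-D3(BJ)/def2-SVP to estimate the one at ωB97M-V/def2-TZVP, allowing 1.4 kcal/mol (how far that span reaches from its median); that margin is on the change of level alone. For this step the rule yields -10.3 kcal/mol less 1.8 kcal/mol, that is -12.1 kcal/mol; the calculation at ωB97M-V/def2-TZVP has -10.2 kcal/mol; the two values lie 1.9 kcal/mol apart, outside the margin.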